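Notes to self, two ways of closing one ring. What the paths share: the same two molecules, `Br[C:4]#[N+:3][O-:1]` and `COC(=O)[C:7](F)=[CH2:9]`, and a product ring of five atoms built from O1, N3, C4, C7 and C9. In the first molecule, O1 and N3 carry the formal charges, C4-N3 is drawn as a triple bond, and the bromine sits on C4. In the second, C7 carries the fluorine and the ester group, and C9 is the methylene end of the double bond C7-C9.

Old bonds, same story on either side: C4-N3 drops to a double bond and C7-C9 drops to a single bond. O1 and N3 stay bonded, the formal charges are gone in both products, the bromine stays on C4, and the fluorine and ester group stay on C7. Each path makes two new bonds, one at C4 and one at O1. The fork is which end of the double bond goes to which.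

On the substituted carbon at carbon path, C4-C7 forms and O1-C9 forms: `Br[C:4]#[N+:3][O-:1].COC(=O)[C:7](F)=[CH2:9]>>COC(=O)[C@@:7]1(F)[C:4](Br)=[N:3][O:1][CH2:9]1`. On the substituted carbon at oxygen path, C4-C9 forms and O1-C7 forms: `Br[C:4]#[N+:3][O-:1].COC(=O)[C:7](F)=[CH2:9]>>COC(=O)[C@:7]1(F)[O:1][N:3]=[C:4](Br)[CH2:9]1`. Both transition states have the reacting atoms in a ring of five atoms, and in both the ester carbonyl group is s-cis to the double bond C7-C9.

Open questions for each path: how long are the two new bonds at the transition state, and how far has each one come? Which barrier stands above the other, and by how much? How do the two products compare in energy?

Convention for the progress figures: by bond order is meant the Wiberg bond order in the IAO basis, at B3LYP-D3(BJ)/def2-SVP.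

Start with the orientation that joins C7 to C4. The calculation has 2.26 Å for C4-C7 and 2.22 Å for O1-C9 at the transition state of the substituted carbon at carbon path. On bond order, C4-C7 has covered 26% of the way to its product bond order, and O1-C9 has covered 28% of the way to its product bond order. Are the two new bonds in balance there? At the transition state of the substituted carbon at carbon path, O1-C9 and C4-C7 are about equally far along.

Now the orientation that joins C7 to O1. The optimised structure has 2.22 Å for C4-C9 and 2.49 Å for O1-C7 at the transition state of the substituted carbon at oxygen path. On bond order, C4-C9 has covered 27% of the way to its product bond order, and O1-C7 has covered 15% of the way to its product bond order.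

Where do these two saddle points sit between the separate molecules and the ring? The transition state is early in both paths.

Heights next, and the convention for them: unless something else is named, an energy here is an electronic energy at ωB97M-V/def2-TZVP on geometries from B3LYP-D3(BJ)/def2-SVP in the gas phase, and a barrier is counted from the separated molecules. Setting the two paths side by side, from the substituted carbon at oxygen path to the substituted carbon at carbon path the barrier in electronic energy above the separated molecules at ωB97M-V/def2-TZVP//B3LYP-D3(BJ)/def2-SVP in the gas phase goes up by 2.9 kcal/mol, from 8.9 kcal/mol to 11.8 kcal/mol. As for the fork itself, the substituted carbon at oxygen path is favoured over the substituted carbon at carbon path, of the paths computed.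

Do the two products differ as well? The reaction energy in electronic energy between the separate, relaxed molecules of the two sides at ωB97M-V/def2-TZVP//B3LYP-D3(BJ)/def2-SVP in the gas phase on the substituted carbon at carbon path, -52.5 kcal/mol, is higher than that on the substituted carbon at oxygen path, -62.0 kcal/mol.

One last pair to keep beside those two barriers, for my own check on how the gap looks with the method that built the geometries. The barrier in electronic energy above the separated molecules at B3LYP-D3(BJ)/def2-SVP in the gas phase on the substituted carbon at carbon path, 7.2 kcal/mol, is higher than that on the substituted carbon at oxygen path, 3.7 kcal/mol.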